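Start with what sits on the reacting atoms in `N#CC[N:8]=[N+:9]=[N-:5].c1ccc([C:7]#[CH:4])nc1>>N#CC[n:8]1[n:9][n:5][cH:4][c:7]1-c1ccccn1`. On the left is an organic azide: a chain of three nitrogens, N8, N9 and N5, with N9 in the middle. N8 carries a methylene group, and that methylene carries a cyano group, so the whole substituent on N8 is a cyanomethyl group. N9 is drawn with a positive formal charge and N5, the open end of the chain, with a negative one. N5 has no substituent. On the right is a terminal alkyne. C4 is the end carbon and carries one hydrogen. C7 is the inner carbon and carries a pyridine ring, attached through a ring carbon next to the ring nitrogen, so the pyridine nitrogen stands beside the carbon that is bonded to C7.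

The drawn product shows how the ends pair up. N8 is bonded to C7, and N5 is bonded to C4. The new ring is five-membered and runs N8, N9, N5, C4, C7 and back to N8. All five labelled atoms stand in that ring, which is a triazole. The step as drawn pairs the substituted nitrogen with the substituted alkyne carbon, and the bare nitrogen end with the carbon that bears the hydrogen. The cyanomethyl group stays on N8 and the pyridine ring stays on C7, so the two substituents stand on neighbouring ring atoms. C4 keeps its hydrogen. N8-C7 forms and N5-C4 forms in the same step. C7-C4 is a triple bond in the alkyne and a ring bond in the product. N8-N9 and N9-N5 are each drawn as a double bond in the azide and as a ring bond in the product. The cyano group and the pyridine ring keep their bonds as drawn.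

As the person making this triazole, I want to know how high the climb to the saddle point of this step is.

Energies are electronic, at B3LYP-D3(BJ)/def2-SVP; the barrier is counted from the complex of the two partners; each number in a solvent rests on single points at the gas-phase geometries and is set against the gas phase; 0.5 kcal/mol or less counts as about the same. For this step the calculation finds a barrier of 20.5 kcal/mol in the gas phase. In acetonitrile the conductor-like model lowers the barrier by 0.5 kcal/mol and SMD lowers it by 1.2 kcal/mol: the first counts as about the same as in the gas phase. In toluene the conductor-like model lowers the barrier by 0.2 kcal/mol and SMD lowers it by 1.0 kcal/mol: the first counts as about the same as in the gas phase. In the conductor-like model the barrier comes out about the same in acetonitrile and in toluene: 0.3 kcal/mol apart. By charge is meant the IAO charge. The labelled atoms are the azide nitrogens N8, N9 and N5 and the alkyne carbons C7 and C4, and at them N8-C7 and N5-C4 form, and N8-N9, N9-N5 and C7-C4 go from drawn multiple bonds to bonds of the product ring. At the transition state the labelled atoms bear 0.25 e less charge, signs aside, than at the reactant end of the path. In every 100 steps computed alike whose labelled atoms bear over 0.10 e less charge, signs aside, at the transition state, acetonitrile in the conductor-like model lowers the barrier in 30, raises it in 35 and leaves it about the same in 35: this step belongs to the 35 with about the same barrier; in SMD acetonitrile lowers this step's barrier.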